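Start with the drawing: `[F:1][C:9][F:5].FC(F)(F)c1ccc([C:4]#[C:6]c2ccccc2)cc1>>FC(F)(F)c1ccc([C:4]2=[C:6](c3ccccc3)[C@@:9]2([F:1])[F:5])cc1`. The carbene `[F:1][C:9][F:5]` has C9 as its carbon, with two fluorines on it, and it adds across the triple bond between C4 and C6 of the alkyne `FC(F)(F)c1ccc([C:4]#[C:6]c2ccccc2)cc1`. C6 carries a phenyl ring here, and it carries the same ring in the other alkyne, `FC(F)[C:4]#[C:6]c1ccccc1`. C4 carries the one group that differs: the 4-(trifluoromethyl)phenyl member has that aryl ring there, and the difluoromethyl member has its namesake group. The change sits directly on a reacting atom, a carbon that takes on a new bond. C9-C4 and C9-C6 form in the same step. Each product, such as `FC1(F)C(c2ccccc2)=C1c1ccc(C(F)(F)F)cc1`, is a three-membered ring with two fluorines on one carbon.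

The forecaster reasoned that the carbene would behave as an electrophile and take density from the triple bond into its empty orbital. It expected the barrier to depend on how readily the triple bond would give up that density. It also expected the groups to matter through how well they would carry positive charge on C4 and C6. The forecaster argued that an aryl ring would spread such charge into the ring. A trifluoromethyl group at the remote para position should weaken this only slightly. The forecaster expected the difluoromethyl group to pull density out of the triple bond and offer no conjugation to the forming ring. The forecaster concluded that the 4-(trifluoromethyl)phenyl member would have the lower barrier, and it guessed a size for the gap.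

What follows is electronic energy at ωB97M-V/def2-TZVP on geometries from B3LYP-D3(BJ)/def2-SVP in the gas phase wherever nothing else is named, with each barrier counted from the complex of the two partners. The blind forecast that the 4-(trifluoromethyl)phenyl member would have the lower barrier holds: the barrier in electronic energy above the complex of the two partners at ωB97M-V/def2-TZVP//B3LYP-D3(BJ)/def2-SVP in the gas phase for the 4-(trifluoromethyl)phenyl member, 9.4 kcal/mol, is lower than that for the difluoromethyl member, 13.3 kcal/mol. As to the size of the gap, the blind forecast of 2.5 kcal/mol for the gap by which the 4-(trifluoromethyl)phenyl member would lie below the other, both barriers taken in electronic energy above the complex of the two partners at ωB97M-V/def2-TZVP//B3LYP-D3(BJ)/def2-SVP in the gas phase, came out 1.4 kcal/mol too small, which counts as a hit. Set out from one member to the other, the barrier in electronic energy above the complex of the two partners at ωB97M-V/def2-TZVP//B3LYP-D3(BJ)/def2-SVP in the gas phase of the difluoromethyl member lies 3.9 kcal/mol above that of the 4-(trifluoromethyl)phenyl member.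

Now the transition state of each member, bond by bond. By bond order is meant the Wiberg bond order in the IAO basis, at B3LYP-D3(BJ)/def2-SVP. The transition state is early in both members. The group that differs stands on C4. The bond to ask about next is C9-C4. The share of its change in bond order that C9-C4 has made at the transition state of the difluoromethyl member, 28%, is larger than that at the transition state of the 4-(trifluoromethyl)phenyl member, 20%. The other forming bond ends on C6, the carbon with the phenyl ring. There, C9-C6 has made 31% of its change in bond order at the transition state of the 4-(trifluoromethyl)phenyl member, and C9-C6 has made 36% of its change in bond order at the transition state of the difluoromethyl member. Across the two forming bonds, the mean share of their change in bond order that the two forming bonds have made at the transition state of the difluoromethyl member, 32%, is larger than that at the transition state of the 4-(trifluoromethyl)phenyl member, 26%. On how evenly the two bonds change, the synchronicity at the transition state of the 4-(trifluoromethyl)phenyl member, 0.79, is smaller than that at the transition state of the difluoromethyl member, 0.88. At the product end of the path, the reaction energy in electronic energy between the minima at the two ends of the path at ωB97M-V/def2-TZVP//B3LYP-D3(BJ)/def2-SVP in the gas phase for the 4-(trifluoromethyl)phenyl member, -49.0 kcal/mol, and that for the difluoromethyl member, -49.5 kcal/mol, are about the same.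

Last comes the method used for the geometries. For a second reading of the energies, the calculation has a barrier for the 4-(trifluoromethyl)phenyl member of 6.0 kcal/mol in electronic energy above the complex of the two partners at B3LYP-D3(BJ)/def2-SVP in the gas phase. The other member comes to a barrier for the difluoromethyl member of 8.3 kcal/mol in electronic energy above the complex of the two partners at B3LYP-D3(BJ)/def2-SVP in the gas phase.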